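Question: for the rearrangement `[O:7]=[CH:5][CH2:2][C@@H:4]1[O:9][CH2:1]1>>[O:7]([CH:5]=[CH2:2])[CH2:1][CH:4]=[O:9]`, describe how the bonds change along the reaction path, locate the transition state and give the barrier.

The reactant `[O:7]=[CH:5][CH2:2][C@@H:4]1[O:9][CH2:1]1` carries two functional groups. One is an aldehyde, made of O7 and C5. The other is an epoxide, a ring of three atoms: C4, O9 and C1. C1 is the methylene corner of that ring, and C4 is the corner that bears the side chain. A single methylene carbon, C2, links the aldehyde carbon C5 to C4. The product `[O:7]([CH:5]=[CH2:2])[CH2:1][CH:4]=[O:9]` is an open chain. In it O7 is an ether oxygen, bound on one side to the vinyl group made of C5 and C2 and on the other side to C1, while C4 and O9 make up a new aldehyde.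

Comparing the two drawings gives the list of changes. O7-C1 forms. C1-O9 breaks, which opens the epoxide. C2-C4 breaks, which cuts the carbon chain. Around these three, C4-O9 rises to a double bond, C5-C2 rises to a double bond, and O7-C5 drops to a single bond. The atoms O7, C5, C2, C4, O9 and C1 are all involved, and at the transition state they form a ring of six atoms.

Three things are open. Where on the path does the transition state lie? How high is the barrier? Does the cleavage of the carbon chain keep pace with the events at C1?

Two conventions come in here. On energies, barriers are counted from the minimum at the reactant end of the path; unless something else is named they are given in electronic energy, in the gas phase, at B3LYP-D3(BJ)/def2-SVP. On the electronic description, the bond orders are of Wiberg's kind, in the IAO basis and the charges are IAO charges.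

The place to look at is C1, which has O7 on one side and O9 on the other, with C2-C4 as the third bond to watch. The calculation gives the top of the profile as follows: 45% into the stretch of the path in which the bonds change, the electronic energy at B3LYP-D3(BJ)/def2-SVP in the gas phase stands at 51.3 kcal/mol above the minimum at the reactant end of the path; O7-C1 is 1.87 Å long (bond order 0.46), C1-O9 is 2.12 Å long (0.34), C2-C4 is 1.64 Å long (0.80). As to its location, the transition state comes at 45% of the stretch of the path in which the bonds change. The climb to this point comes out in the calculation as a barrier of 51.3 kcal/mol in electronic energy above the minimum at the reactant end of the path at B3LYP-D3(BJ)/def2-SVP in the gas phase. An energy evaluation on the same geometries gives a barrier of 54.5 kcal/mol in electronic energy above the minimum at the reactant end of the path at ωB97M-V/def2-TZVP//B3LYP-D3(BJ)/def2-SVP in the gas phase.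

Beyond the top, the bond to watch is the carbon-carbon bond of the chain, next to the two contacts at C1. How do the three stand further toward the product end? According to the calculation, 74% into the stretch of the path in which the bonds change, the electronic energy at B3LYP-D3(BJ)/def2-SVP in the gas phase stands at 32.8 kcal/mol above the minimum at the reactant end of the path; O7-C1 is 1.50 Å long (bond order 0.88), C1-O9 is 2.35 Å long (0.08), C2-C4 is 1.86 Å long (0.47).

That leaves the question of sequence for the chain cleavage. With respect to the ether bond, the calculation finds that along the path O7-C1 changes before C2-C4. With respect to the epoxide opening, it finds that along the path C2-C4 lags behind C1-O9.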